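`O=[S:2]1(=O)[CH2:9][CH:8]=[C:7](c2ccccc2F)[CH2:3]1`

C9-S2 and C3-S2: what becomes of these two bonds in `O=[S:2]1(=O)[CH2:9][CH:8]=[C:7](c2ccccc2F)[CH2:3]1>>O=[S:2]=O.Fc1ccccc1[C:7]([CH:8]=[CH2:9])=[CH2:3]`?

As drawn, from left to right, this step is a cheletropic loss of sulfur dioxide from a 3-sulfolene to a diene.

What stands on the left? One molecule, `O=S1(=O)CC=C(c2ccccc2F)C1`, a five-membered ring of one sulfur atom and four carbon atoms, with two oxygen atoms on the sulfur.

What stands on the right? Two molecules: sulfur dioxide, `O=S=O`, and the open-chain diene `C=CC(=C)c1ccccc1F`.

Which bonds are gone on the product side? C9-S2 breaks and C3-S2 breaks, and S2 departs with its two oxygen atoms.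

Is any pair of atoms newly joined? None is. The two carbon atoms that held the sulfur end as the two termini of an open chain.

What is new among the carbon atoms of the chain? The ring's double bond, C8-C7, drops to a single bond. C9-C8 rises to a double bond, and C7-C3 rises to a double bond.

What sits at the reacting atoms? C3 and C9 each carry two hydrogen atoms, and C8 carries one. C7 carries a phenyl ring with a fluorine atom on the ring carbon next to the point of attachment. That substituent makes the two methylene ends unlike: C3 stands next to the aryl-bearing carbon, and C9 stands two bonds away from it.

In this class one molecule becomes two; the two reaction energies told here are taken between the separate, relaxed molecules of the two sides, as the product side's energy less the reactant side's; the geometries, the harmonic frequencies and the energies all come from one level, B3LYP-D3(BJ)/def2-SVP in the gas phase.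

In electronic energy the reaction energy is 9.9 kcal/mol, with zero-point energy 6.1 kcal/mol: this step's correction comes to -3.8 kcal/mol.

Zero-point energy is what vibrations hold even at absolute zero; one molecule ends as two, so some vibrations have turned into free motion, and the product side holds less zero-point energy.

Leaving the class aside and counting all 8,144 computed steps in which one molecule becomes two, none larger than 24 non-hydrogen atoms, around a median of -3.8 kcal/mol, four in five of the corrections lie from -5.0 kcal/mol to -2.4 kcal/mol; for any such step of a class not counted here: take 3.8 kcal/mol off its electronic reaction energy; margin 1.4 kcal/mol.

In this class by itself 493 steps are counted: a median correction of -3.5 kcal/mol, with four in five from -3.8 kcal/mol to -3.2 kcal/mol; the step told here stands at the lower end of that range.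

To estimate the reaction energy with zero-point energy of a further step of this class, take 3.5 kcal/mol off its electronic reaction energy and allow 0.3 kcal/mol (how far that range reaches from its median); both margins are on the correction between the two kinds of energy, neither on the level's own error.

For this step the coarser estimate, 6.1 kcal/mol, meets the computed value to the tenth.

With the class's median instead, 9.9 kcal/mol less 3.5 kcal/mol makes 6.4 kcal/mol, 0.3 kcal/mol away from the computed 6.1 kcal/mol, inside the class's margin of 0.3 kcal/mol; the nearer estimate is the coarser one. On the same geometries the more reliable ωB97M-V/def2-TZVP gives this step an electronic reaction energy of +18.3 kcal/mol.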